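In `C/[N:2]=[N+:3](\C)[N-:7]C(=O)C(F)(F)F.CC(=O)O[CH:6]=[CH2:8]>>CC(=O)O[C@H:6]1[N:2](C)[N:3](C)[N:7](C(=O)C(F)(F)F)[CH2:8]1`, the two new bonds are N2-C6 and N7-C8, while N2-N3 drops to a single bond and C6-C8 drops to a single bond. The step drawn here, read from left to right, is a 1,3-dipolar cycloaddition of an azimine to an alkene. The left-hand molecule is an open chain of three nitrogens. N2 carries a methyl group and is joined to N3 by a double bond. N3 carries the second methyl group and the formal positive charge, and a single bond links it to N7. N7 carries the formal negative charge and a trifluoroacetyl group, attached through that group's carbonyl carbon. The other starting molecule is vinyl acetate. Its double bond runs between C6 and C8. C6 carries one hydrogen and the acetoxy group, attached through the ester oxygen, and C8 is the methylene end. The right-hand side is a single neutral molecule built on a five-membered ring of three nitrogens and two carbons, with single bonds throughout the ring. Going round it, the atoms run C6, N2, N3, N7, C8 and back to C6. The formal charges drawn on N3 and N7 are gone. C6 is now a stereocentre, drawn with one defined configuration, and C8 is a ring methylene. The geometries come from B3LYP-D3(BJ)/def2-SVP and stay the same at both levels; the energies are electronic, in the gas phase; each reaction energy is taken between the separate, relaxed molecules of the two sides. From B3LYP-D3(BJ)/def2-SVP to ωB97M-V/def2-TZVP this step's reaction energy goes from -48.1 kcal/mol to -49.0 kcal/mol; that is a shift of -0.9 kcal/mol. Over 232 counted steps of this class, the same change of level shifts the reaction energy by -1.5 kcal/mol in the median, by -2.9 kcal/mol to -0.2 kcal/mol in eight of ten; this step, one of those counted, lies inside that span. With a further step of this class in hand, take 1.5 kcal/mol off the value at B3LYP-D3(BJ)/def2-SVP, and the result estimates its reaction energy at ωB97M-V/def2-TZVP, usually to within 1.4 kcal/mol, as far as that span reaches from the median; such a margin covers the move from one level to the other and says nothing of the error left at the second. This step by the rule: -48.1 kcal/mol less 1.5 kcal/mol comes to -49.6 kcal/mol; the calculation at ωB97M-V/def2-TZVP has -49.0 kcal/mol; 0.6 kcal/mol apart, inside the margin.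

How often such an estimate holds was counted on some computed cases of the class; for further cases it may hold less often.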